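We start at the reactant end of the path, with the whole reaction written across the board: `c1ccc([N-:6][N+:9]#[CH:1])cc1.C[C:3]#[CH:8]>>C[c:3]1[n:6](-c2ccccc2)[n:9][cH:1][cH:8]1`. As drawn, from left to right, this step is a 1,3-dipolar cycloaddition of a nitrile imine to an alkyne.

Let us read the left side slowly. In the larger molecule, N6 carries the phenyl ring and a formal negative charge. N9 carries a formal positive charge and is joined to N6 on one side and, by a triple bond, to C1 on the other. C1 bears a hydrogen. The smaller molecule has a triple bond between C3 and C8; C3 carries the methyl group and C8 bears a hydrogen.

Now the right side. It has a five-membered ring with two nitrogens and three carbons. Going round it, we meet C3, N6, N9, C1 and C8, and then C3 again. Three of these atoms, N6, N9 and C1, come from the larger molecule, and two, C3 and C8, from the smaller one. Two bonds form: C1-C8 and N6-C3. The methyl-bearing C3 thus ends up joined to the phenyl-bearing N6. C1-N9 and C8-C3, both drawn triple on the left, lie in the ring on the right.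

What the board cannot tell us is how the energy runs along the way, so we need terms for the numbers: the level is B3LYP-D3(BJ)/def2-SVP in the gas phase, the energies are given in electronic energy and a barrier is counted from the complex of the two partners, unless something else is named. For the bonds, bond orders are Wiberg bond orders in the IAO basis and charges are IAO charges.

Where on the path does the transition state lie? The transition state comes at 16% of the stretch of the path in which the bonds change. Our eyes go to C1-C8 and N6-C3 at that place. The point at 16% of the stretch of the path in which the bonds change has an electronic energy at B3LYP-D3(BJ)/def2-SVP in the gas phase of 10.2 kcal/mol above the complex of the two partners, with 2.27 Å for C1-C8 (bond order 0.24), 2.60 Å for N6-C3 (0.14).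

How high is the barrier? The calculation gives a barrier that comes to 10.2 kcal/mol in electronic energy above the complex of the two partners at B3LYP-D3(BJ)/def2-SVP in the gas phase. Beside it stands a barrier that comes to 12.9 kcal/mol in electronic energy above the complex of the two partners at ωB97M-V/def2-TZVP//B3LYP-D3(BJ)/def2-SVP in the gas phase.

Judged by bond order, where does the transition state stand between the two ends? At the transition state the two forming bonds stand, on average, at 15% of their change in bond order; under 40% counts as early and over 60% as late, so it is early; the per cent of the stretch measures something else, the place on the way.

Do C1-C8 and N6-C3 change together or one after the other? Along the path N6-C3 lags behind C1-C8. For the two bonds in turn, C1-C8 reaches half of its change at 37% of the stretch of the path in which the bonds change, and N6-C3 reaches half of its change at 60% of that stretch. Along the path the bonds change in one stage.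

Then we look again at C1-C8 and N6-C3, at a second place on the path. The point at 73% of the stretch of the path in which the bonds change has an electronic energy at B3LYP-D3(BJ)/def2-SVP in the gas phase of 50.3 kcal/mol below the complex of the two partners, with 1.47 Å for C1-C8 (bond order 1.13), 1.92 Å for N6-C3 (0.80). The path goes on beyond the point at 73% of that stretch: the energy there is still 50.6 kcal/mol above the minimum at the product end of the path. The step as a whole has a reaction energy of -100.9 kcal/mol in electronic energy between the minima at the two ends of the path at B3LYP-D3(BJ)/def2-SVP in the gas phase.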